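`C/[N:3]=[N+:6](\C)[N-:1]C.C[C:8]#[C:2]Br>>C[N:3]1[N:6](C)[N:1](C)[C:2](Br)=[C:8]1C`

`COC(=O)[N-:1]/[N+:6](C)=[N:3]/C.C[C:8]#[C:2]Br>>COC(=O)[N:1]1[N:6](C)[N:3](C)[C:8](C)=[C:2]1Br`

Each of the two reactions drawn here, read from left to right, is a 1,3-dipolar cycloaddition of an azimine to an alkyne.

One group separates the two drawings: N1 of the azimine carries a methyl group in the methyl member and a methoxycarbonyl group in the methoxycarbonyl member. Every other atom is shared. The azimine is a chain of three nitrogens, N1, N6 and N3. As drawn, N1 holds the negative charge, the middle nitrogen N6 holds the positive charge and a methyl group, and N3 carries a methyl group and a double bond to N6. The partner in both reactions is an alkyne: C2 carries the bromine, C8 carries a methyl group, and a triple bond joins them. In each member two bonds form, N3-C8 and N1-C2, so the two ends of the chain close onto the two alkyne carbons. No bond breaks outright. N3-N6 drops to a single bond, and C8-C2 ends as a double bond. The changed group sits directly on N1, an atom that gains a bond. Each product is a neutral five-membered ring of N1, N6, N3, C8 and C2, and every substituent stays on its atom.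

The zero of both barriers is the separated molecules; the barriers are told in electronic energy, all of them at B3LYP-D3(BJ)/def2-SVP; at 1.0 kcal/mol or less a gap counts as too close to call; both media are asked on one set of geometries, optimised in the gas phase.

The methyl member comes to a barrier of 21.5 kcal/mol in the gas phase, the methoxycarbonyl member to one of 8.1 kcal/mol; the gap is 13.4 kcal/mol, and the lower barrier is the methoxycarbonyl member's.

The barriers in a conductor-like polarizable continuum model of toluene are 20.9 kcal/mol for the methyl member and 10.0 kcal/mol for the methoxycarbonyl member; the methoxycarbonyl member's is the lower by 10.9 kcal/mol.

Set against the gas phase, the conductor-like model of toluene moves the methyl member's barrier by -0.6 kcal/mol and the methoxycarbonyl member's by +1.9 kcal/mol; taken as the methoxycarbonyl member's barrier less the methyl member's, the gap is -13.4 kcal/mol in the gas phase and -10.9 kcal/mol in the conductor-like model of toluene, a move of 2.5 kcal/mol.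

Over 532 counted pairs, made of 359 reactions of this class, by size, the median move is 2.0 kcal/mol for a barrier and 0.6 kcal/mol for a gap, and eight gaps of ten move by 1.2 kcal/mol or less; counted over the 355 pairs whose gap is called in the gas phase: the same order in the conductor-like model of toluene in 325, the other order in 2, too close to call in 28; the count holds this pair too.

When a further pair of the class is taken up, the gap in the conductor-like model of toluene is usually found within 1.2 kcal/mol of the gap in the gas phase; a single barrier is another matter: its median move, 2.0 kcal/mol, is at least twice the gap's, 0.6 kcal/mol; how true the continuum model is lies outside these numbers.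

For this pair the gap's move is 2.5 kcal/mol: beyond the 1.2 kcal/mol of eight in ten; the pair's order holds: the methoxycarbonyl member has the lower barrier in the gas phase and in the conductor-like model of toluene.

How often such an estimate holds was counted on some computed cases of the class; for further cases it may hold less often.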